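Look at which groups sit on the reacting atoms, as you see them drawn in this step: `COC(=O)O[C@@H:6]1[CH2:2][N:9](C)[C:4]1=O>>COC(=O)O[CH:6]=[CH2:2].C[N:9]=[C:4]=O`. The step drawn here, read from left to right, is a [2+2] cycloreversion of a beta-lactam to an alkene and an isocyanate.

What do you have on the left? One molecule, with a four-membered ring that holds one nitrogen: the beta-lactam. Which ring atom carries the substituent? C6 does: it bears a methyl carbonate group through an oxygen, and it is the one stereocentre in the drawing. C2 is a ring methylene. N9 is the lactam nitrogen, and it carries a methyl group. C4 is the lactam carbonyl carbon.

And on the right? You have two molecules. One is the alkene, methyl vinyl carbonate, with C2 as its terminal methylene. The other is methyl isocyanate, a chain in which C4 stands between N9 and the old carbonyl oxygen.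

Which bonds are gone? Two bonds break, both in the ring: C6-C4 and C2-N9. What is new on the product side? C6-C2 rises to a double bond, and this is the double bond of the alkene. N9-C4 rises to a double bond as well, and this is the carbon-nitrogen bond of the isocyanate. And the stereocentre? On the right, C6 is an alkene carbon with one hydrogen, and the stereocentre is gone.

The level is B3LYP-D3(BJ)/def2-SVP in the gas phase, for geometries and harmonic frequencies too; throughout this class one molecule becomes two; the two reaction energies told here are taken between the separate, relaxed molecules of the two sides, as the product side's energy less the reactant side's; free energies are for ideal gases at 298.15 K, each species at 1 atm. The correction of this step is -17.9 kcal/mol: its reaction energy is 15.0 kcal/mol in electronic energy and -2.9 kcal/mol in free energy. By itself the entropy term is -15.0 kcal/mol: each of the two products has translation and rotation of its own, where the one reactant had a single share; zero-point energy and thermal enthalpy make up the other -2.9 kcal/mol of the correction. Taking every class together, over 8,144 computed steps in which one molecule becomes two, none larger than 24 non-hydrogen atoms, the median correction is -15.1 kcal/mol, four in five from -17.1 kcal/mol to -13.3 kcal/mol; for a similar step of a class not counted here: take 15.1 kcal/mol off its electronic reaction energy; margin 2.0 kcal/mol. The margin is too narrow for some kinds of splitting, though, which take off about 18 kcal/mol. Set apart as this class, 46 counted steps show a median correction of -16.8 kcal/mol, with -17.9 kcal/mol to -16.2 kcal/mol for four in five; the step told here stands at the lower end of that range. The finer rule puts the reaction energy in free energy of a further step of the class at its electronic reaction energy less 16.8 kcal/mol, margin 1.1 kcal/mol (how far that range reaches from its median); it is the correction's spread that the margin measures: how accurate the reaction energy is at this level is another matter. The coarser rule, worked on this step, gives -0.1 kcal/mol where the calculation has -2.9 kcal/mol: 2.8 kcal/mol apart, outside the coarser rule's margin of 2.0 kcal/mol. By the class's median, 15.0 kcal/mol less 16.8 kcal/mol, the estimate for this step is -1.8 kcal/mol: a gap of 1.1 kcal/mol to the computed -2.9 kcal/mol, inside the class's margin of 1.1 kcal/mol; on this step the class's rule is the closer of the two.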